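`C[C:6](C)=[N+:8]=[N-:9].C[C:4](C)=[CH2:1]>>C[C:6]1(C)[N:8]=[N:9][C:4](C)(C)[CH2:1]1`

`C[C:6](C)=[N+:8]=[N-:9].C[C:4](C=O)=[CH2:1]>>C[C:6]1(C)[N:8]=[N:9][C@:4](C)(C=O)[CH2:1]1`

Each of the two reactions drawn here, read from left to right, is a 1,3-dipolar cycloaddition of a diazo compound to an alkene.

The single change is one group on C4 of the alkene: a methyl group in the methyl member, a formyl group in the formyl member. Beside it, C4 carries a further methyl group in both, and its double bond runs to C1, a methylene end. The alkene of the methyl member is isobutene, that of the formyl member methacrolein. The partner is the same diazo compound in both: C6 carries two methyl groups and a double bond to N8, and N8 has a double bond to the end nitrogen N9, with a formal positive charge on N8 and a formal negative charge on N9. Two bonds form, C6-C1 and N9-C4, the same in both members. No bond breaks outright: C6-N8 drops to a single bond, and C1-C4 drops to a single bond. The changed group sits directly on C4, an atom that gains a bond. Each product is a five-membered ring with two neighbouring nitrogens joined by a double bond. The ring runs C6, N8, N9, C4, C1. C6 keeps its two methyl groups, and C1 is a ring methylene. In the product of the methyl member, C4 holds two methyl groups; in that of the formyl member, it holds one methyl and one formyl group and is a stereocentre.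

The geometries come from B3LYP-D3(BJ)/def2-SVP for both kinds of energy, the harmonic frequencies from the same level; the zero of both barriers is the separated molecules; two barriers that lie 1.0 kcal/mol or less apart count as too close to call; every barrier below is computed at B3LYP-D3(BJ)/def2-SVP in the gas phase; to get the zero-point-corrected energy, the harmonic vibrations' zero-point energy is added to the electronic energy.

In electronic energy one finds a barrier of 10.5 kcal/mol for the methyl member and of 3.0 kcal/mol for the formyl member; between the two lies a gap of 7.5 kcal/mol, the formyl member being the lower.

In the zero-point-corrected energy, the methyl member has a barrier of 11.8 kcal/mol and the formyl member one of 4.4 kcal/mol: the two lie 7.4 kcal/mol apart, and the formyl member has the lower barrier.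

Between electronic energy and the zero-point-corrected energy the two barriers move by +1.3 kcal/mol (the methyl member) and +1.4 kcal/mol (the formyl member); the gap between the two, counted as the formyl member's barrier less the methyl member's, changes from -7.5 kcal/mol to -7.4 kcal/mol, by 0.1 kcal/mol.

For the 122 pairs counted in this class, which 139 reactions make up, the sizes of the moves have these medians: 1.9 kcal/mol for a barrier, 0.2 kcal/mol for a gap; for eight of ten gaps the move is 0.3 kcal/mol or less; 102 of the pairs have a gap that is called in electronic energy: in the zero-point-corrected energy the order is kept in 102 of these, turned round in none and too close to call in none; the count takes in this pair too.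

Should a further pair of this class come up, the gap in the zero-point-corrected energy is estimated as the gap in electronic energy, plus or minus 0.3 kcal/mol in eight cases of ten; a barrier by itself moves by 1.9 kcal/mol in the median, at least twice as far as a gap (0.2 kcal/mol); none of these numbers says how accurate the harmonic treatment is.

Here the gap moves by 0.1 kcal/mol, which is within the allowance of 0.3 kcal/mol; the formyl member has the lower barrier in electronic energy and in the zero-point-corrected energy alike: the order holds.

How often such an estimate holds was counted on some computed cases of the class; for further cases it may hold less often.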